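The step in question is `O=[C:1](C/[N:8]=[NH+:7]\[O-:9])[CH3:5]>>O=[C:1]1C[N:8]([CH3:5])[NH:7][O:9]1`. The forecaster thought of it as a concerted shift of the methyl group coupled to closure of a ring.

The drawing gives the pieces of that idea. On the left, C1 is a carbonyl carbon that carries the methyl carbon C5 and a methylene leading to N8. N8 is double-bonded to N7, and N7 carries a hydrogen, a positive charge and the negatively charged oxygen O9. On the right, C5 sits on N8 and C1 is joined to O9, so a five-membered ring of C1, the methylene carbon, N8, N7 and O9 has closed. Two bonds form, C5-N8 and C1-O9, and one breaks, C5-C1. N8-N7 drops to a single bond.

The forecaster reasoned that O9 should be a competent nucleophile able to swing toward the carbonyl carbon. It expected C1 to pyramidalise as O9 came in, and it expected the bond from C1 to C5 to weaken. The methyl should then slide across to N8. The forecaster judged the methyl a poor traveller, since a saturated carbon would have no pi system to support its partial bonds. It argued that the methyl would have to bridge a carbon and a nitrogen held apart by a methylene. The forecaster concluded that the geometry would be awkward and that charge would be separated along the way. Some help should come from the carbonyl and from the push of the oxide oxygen, but nothing should support the migrating methyl itself. The forecaster expected a costly barrier on those grounds.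

At the transition state, C5-C1 and C5-N8 should both be long. The forecaster expected C5-N8 to be the longer of the two, since a methyl reaching toward nitrogen would be held less tightly. It expected a central transition state, since bond breaking and bond forming should balance in a single event.

Now the calculation. For all that comes, the level is M06-2X/def2-TZVP//B3LYP-D3(BJ)/def2-SVP in the gas phase and the energies are given in electronic energy, unless something else is named; a barrier is counted from the minimum at the reactant end of the path. The climb from the starting structure comes out as a barrier in electronic energy above the minimum at the reactant end of the path at M06-2X/def2-TZVP//B3LYP-D3(BJ)/def2-SVP in the gas phase that comes to 77.5 kcal/mol. The blind forecast of 55.0 kcal/mol for the barrier in electronic energy above the minimum at the reactant end of the path at M06-2X/def2-TZVP//B3LYP-D3(BJ)/def2-SVP in the gas phase was 22.5 kcal/mol too low. The top of the path is a true saddle point, with a single imaginary frequency of 632i cm-1. Beyond it the path ends with a reaction energy in electronic energy between the minima at the two ends of the path at M06-2X/def2-TZVP//B3LYP-D3(BJ)/def2-SVP in the gas phase that comes to -6.8 kcal/mol.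

The bonds come next, and the one that breaks is the natural place to begin. The path opens with a C5-C1 distance of 1.51 Å at the reactant end of the path. The optimised structure at the top has a C5-C1 distance of 2.18 Å at the transition state. The forecast of 2.05 Å for C5-C1 was 0.13 Å too short, which counts as a hit.

The bond from the methyl carbon to nitrogen is the other one at issue, and the same structure has a C5-N8 distance of 2.43 Å. The forecast of 2.15 Å for C5-N8 was 0.28 Å too short. The closed product carries a C5-N8 distance of 1.47 Å at the product end of the path.

The ring bond to oxygen stands at a C1-O9 distance of 1.57 Å at the transition state in the computed structure, and the finished ring has a C1-O9 distance of 1.35 Å at the product end of the path.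

Lengths are one measure and electrons are another. Here, by bond order is meant the Wiberg bond order in the IAO basis, by charge the IAO charge, at B3LYP-D3(BJ)/def2-SVP. The calculation assigns a C5-N8 bond order of 0.31 at the transition state and a C1-O9 bond order of 0.69, with a C5-C1 bond order of 0.37 for the bond that breaks. Along the chain from N8 to O9 the computed structure has an N8-N7 bond order of 1.45 and an N7-O9 bond order of 1.08.

The charges on the methyl carbon and on the oxygen are worth a look too. The path opens with C5 with a charge of -0.45 e at the reactant end of the path and O9 with a charge of -0.45 e. The structure at the top carries C5 with a charge of -0.55 e at the transition state and O9 with a charge of -0.29 e.

Set against where each bond has to end up, C5-N8 has covered 31% of the way to its product bond order. For the ring bond to oxygen, C1-O9 has covered 62% of the way to its product bond order. For the bond that breaks, C5-C1 has covered 64% of the way to its product bond order. Across all three, on average the three forming and breaking bonds stand at 52% of their change in bond order. On the look of the top of the path, the blind forecast that the transition state would be central holds: the transition state is central.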